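`c1coc([B:2](c2ccco2)[C@@H:6]2[CH:3]=[CH:9][CH:5]=[CH:7]2)c1`

The boron atom B2 carries two furyl rings, each joined through the ring carbon next to oxygen, and its third bond goes to C6 of a five-membered carbon ring. C6 also bears one hydrogen, and its ring neighbours are C3 and C7. C3 is double-bonded to C9, C7 is double-bonded to C5, and a single bond joins C9 to C5. The step as drawn is `c1coc([B:2](c2ccco2)[C@@H:6]2[CH:3]=[CH:9][CH:5]=[CH:7]2)c1>>c1coc([B:2](c2ccco2)[C@@H:3]2[CH:9]=[CH:5][CH:7]=[CH:6]2)c1`. As drawn, from left to right, this step is a [1,5]-sigmatropic shift of a boryl group around a cyclopentadiene ring. The molecules on the two sides of this step are the same, though atoms have changed places: the step is degenerate. Comparing the two sides, B2-C6 breaks and B2-C3 forms, so boron moves to a carbon adjacent to its old position. In the drawing, C3-C9 drops to a single bond and C5-C7 drops to a single bond, while C6-C7 rises to a double bond and C9-C5 rises to a double bond.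

The forecaster reasoned that the empty p orbital on boron should bridge the two adjacent ring carbons in the transition state. It judged that this bridging would be intrinsically easy. The forecaster argued that the furyl rings would donate into the same orbital in the reactant, and it reasoned that this would add a moderate penalty to the barrier. The forecaster concluded that the balance of those two effects would set the height of the barrier. The forecaster reasoned that one and the same compound on both sides should give a thermoneutral step.

What follows is electronic energy at ωB97M-V/def2-TZVP on geometries from B3LYP-D3(BJ)/def2-SVP in the gas phase wherever nothing else is named, with each barrier counted from the reactant at its lowest located minimum. The shift faces a barrier of 10.1 kcal/mol in electronic energy above the reactant at its lowest located minimum at ωB97M-V/def2-TZVP//B3LYP-D3(BJ)/def2-SVP in the gas phase. The blind forecast of 15.0 kcal/mol for the barrier in electronic energy above the reactant at its lowest located minimum at ωB97M-V/def2-TZVP//B3LYP-D3(BJ)/def2-SVP in the gas phase was 4.9 kcal/mol too high.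

The minimum at the reactant end of the path offers a second starting point, and from it the calculation finds a barrier of 8.4 kcal/mol in electronic energy above the minimum at the reactant end of the path at ωB97M-V/def2-TZVP//B3LYP-D3(BJ)/def2-SVP in the gas phase.

Other levels can be applied to the same structures. On the geometries optimised at B3LYP-D3(BJ)/def2-SVP, the saddle point's and those of the minima on both sides, the barrier in electronic energy above the reactant at its lowest located minimum in the gas phase comes to 10.6 kcal/mol at B3LYP-D3(BJ)/def2-SVP, 11.8 kcal/mol at B3LYP/6-31G(d), 11.0 kcal/mol at ωB97X-D/def2-TZVP and 10.1 kcal/mol at ωB97M-V/def2-TZVP. Going from B3LYP-D3(BJ)/def2-SVP to B3LYP/6-31G(d)//B3LYP-D3(BJ)/def2-SVP, in electronic energy in the gas phase, raises the barrier, counted from the reactant at its lowest located minimum, by 1.2 kcal/mol. In the same comparison, going from B3LYP-D3(BJ)/def2-SVP to ωB97X-D/def2-TZVP//B3LYP-D3(BJ)/def2-SVP, in electronic energy in the gas phase, moves the barrier, counted from the reactant at its lowest located minimum, by 0.4 kcal/mol, which counts as about the same.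

Continuum models of a solvent come last, in two pairs. In the first pair, going from the gas phase to a conductor-like polarizable continuum model of acetonitrile at B3LYP-D3(BJ)/def2-SVP, in electronic energy, moves the barrier, counted from the reactant at its lowest located minimum, by 0.7 kcal/mol, which counts as about the same, and going from the gas phase to the SMD (solvation model based on density) continuum model of acetonitrile at B3LYP-D3(BJ)/def2-SVP, in electronic energy, moves the barrier, counted from the reactant at its lowest located minimum, by 0.9 kcal/mol, which counts as about the same. In the second pair, going from the gas phase to a conductor-like polarizable continuum model of toluene at B3LYP-D3(BJ)/def2-SVP, in electronic energy, moves the barrier, counted from the reactant at its lowest located minimum, by 0.4 kcal/mol, which counts as about the same, and going from the gas phase to the SMD (solvation model based on density) continuum model of toluene at B3LYP-D3(BJ)/def2-SVP, in electronic energy, moves the barrier, counted from the reactant at its lowest located minimum, by 0.4 kcal/mol, which counts as about the same.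

The step closes with a reaction energy in electronic energy between the minima at the two ends of the path at ωB97M-V/def2-TZVP//B3LYP-D3(BJ)/def2-SVP in the gas phase that comes to 0.0 kcal/mol. The path also shows a reaction energy in electronic energy between the minima at the two ends of the path at B3LYP-D3(BJ)/def2-SVP in the gas phase that comes to 0.0 kcal/mol. The two sides give a reaction energy in electronic energy between the separate, relaxed molecules of the two sides at ωB97M-V/def2-TZVP//B3LYP-D3(BJ)/def2-SVP in the gas phase that comes to 0.0 kcal/mol. The blind forecast of 0.0 kcal/mol for the reaction energy in electronic energy between the separate, relaxed molecules of the two sides at ωB97M-V/def2-TZVP//B3LYP-D3(BJ)/def2-SVP in the gas phase was exactly right, which counts as a hit.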